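Notes to self on the ylide shift. On seeing the structures, the forecaster thought of a migration inside a nitrogen ylide. The drawing is `[H]/N=[C:4](N)\[N+:1](C(C)=O)=[C-:5]\[H]` going to `[H]/N=[C:4](N)\[CH:5]=[N:1]\C(C)=O`. As drawn, N1 carries the formal positive charge and holds three carbon neighbours: the acetyl carbon, the amidine carbon C4 and the carbanionic C5, which has the formal negative charge and one hydrogen. C4-N1 breaks and C4-C5 forms, so C4 moves from nitrogen to the neighbouring carbon, and the product is drawn without formal charges.

The forecaster pictured C4 bridging C5 and N1 at the transition state. It reasoned that the reactant's separated charges would vanish in a neutral conjugated product, so the step should release a lot of energy. The forecaster argued that an unsaturated amidine carbon should migrate more easily than a saturated alkyl group would. It thought that C5 could attack C4 directly, and that the nitrogen substituents on C4 could spread out charge as the bridge develops. To the forecaster the acetyl group on N1 cut both ways: it should steady the negative charge on C5 and push the barrier up somewhat, but it should also weaken the link from C4 to N1. Weighing these, the forecaster expected a barrier of middling height. From the energy release and the electrophilic bridging carbon, the forecaster concluded that the transition state would come early, with the breaking bond only moderately stretched and the forming bond expected to be still long.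

Now the computed side, geometry to begin with. At the start of the path the optimised structure has a C4-N1 distance of 1.47 Å at the reactant end of the path. The saddle point carries a single imaginary frequency of 526i cm-1, and it shows a C4-C5 distance of 1.72 Å at the transition state. On that distance, the forecast of 1.95 Å for C4-C5 was 0.23 Å too long. For reference, the new bond ends up with a C4-C5 distance of 1.49 Å at the product end of the path. The other changing bond comes next: the saddle point has a C4-N1 distance of 1.52 Å at the transition state. The forecast of 1.65 Å for C4-N1 was 0.13 Å too long, which counts as a hit.

What moves in the imaginary mode? C4-C5 makes up 90% of the stretching of the two forming and breaking bonds in the imaginary mode.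

Convention for energies, so I do not have to look it up again: unless something else is named, an energy here is an electronic energy at ωB97M-V/def2-TZVP on geometries from B3LYP-D3(BJ)/def2-SVP in the gas phase, and a barrier is counted from the minimum at the reactant end of the path. The climb comes out as a barrier of 39.9 kcal/mol in electronic energy above the minimum at the reactant end of the path at ωB97M-V/def2-TZVP//B3LYP-D3(BJ)/def2-SVP in the gas phase. Here the blind forecast of 22.0 kcal/mol for the barrier in electronic energy above the minimum at the reactant end of the path at ωB97M-V/def2-TZVP//B3LYP-D3(BJ)/def2-SVP in the gas phase was 17.9 kcal/mol too low. Across the whole step the calculation finds a -44.2 kcal/mol reaction energy in electronic energy between the minima at the two ends of the path at ωB97M-V/def2-TZVP//B3LYP-D3(BJ)/def2-SVP in the gas phase.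

Last question: where on the path does the saddle point sit? A definition is needed: by bond order is meant the Wiberg bond order in the IAO basis, by charge the IAO charge, at B3LYP-D3(BJ)/def2-SVP. Bond by bond, C4-C5 has covered 54% of the way to its product bond order at the transition state, while C4-N1 has covered 19% of the way to its product bond order. Averaged, the two forming and breaking bonds have made 37% of their change in bond order on average. As for the position, the blind forecast that the transition state would be early holds: the saddle point is early.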